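`C/[N:8]=[C:1](\O)[C:5](N)=[C:4](C)C`

Start with the groups on the reacting atoms: N8 carries a methyl group, C1 a hydroxyl group, C5 an amino group and C4 two methyl groups, in the step `C/[N:8]=[C:1](\O)[C:5](N)=[C:4](C)C>>C[N:8]1[C:4](C)(C)[C:5](N)=[C:1]1O`. A class means here the same pattern of bonds that form, break or change their order, between the same elements; its members are steps of two public data sets, computed anew. What is the reactant? It is an open chain whose backbone runs N8, C1, C5, C4, with nitrogen at one end and the carbon with its two methyl groups at the other. You see two double bonds in that backbone: one joins N8 to C1, the other joins C5 to C4, and a single bond links C1 to C5. No atom carries a formal charge, on either side of the arrow. What changes between these atoms? The two ends of the chain meet: C4-N8 forms. C5-C4 drops to a single bond. C1-C5 rises to a double bond. C1-N8 drops to a single bond. Does anything break away? No: no bond breaks, and the two sides of the arrow are isomers. Does a hydrogen move? No: the hydroxyl group and the amino group keep theirs. At the saddle point N8, C1, C5 and C4 form a ring of four atoms. And what is new in the product? A ring of four atoms, three carbons and one nitrogen, with one double bond in it, between C1 and C5. N8 now has three single bonds, to its methyl group, to C1 and to C4, and C4 is a saturated carbon that bears N8, C5 and its two methyl groups. Gas phase, electronic energies, barriers from the minimum at the reactant end of the path; the geometries come from B3LYP-D3(BJ)/def2-SVP. This step's barrier is 51.9 kcal/mol at B3LYP/def2-SVP and 51.3 kcal/mol at B3LYP-D3(BJ)/def2-SVP: it moves by -0.6 kcal/mol. Its class, 261 steps computed alike, has a median of -0.1 kcal/mol for that change, with eight of ten from -0.7 kcal/mol to +0.4 kcal/mol: this step lies inside that span. The class's median move, -0.1 kcal/mol, is small: what counts on a next step of this class computed alike is the allowance: the barrier at B3LYP/def2-SVP with the median added came within 0.6 kcal/mol of the barrier at B3LYP-D3(BJ)/def2-SVP in eight of ten or more of these steps. This step's own sum, 51.8 kcal/mol, misses its barrier at B3LYP-D3(BJ)/def2-SVP by 0.5 kcal/mol: within the allowance; without the median added the miss is 0.6 kcal/mol; this step is itself among the 261 steps counted.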